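`O=C1CC[N+:4](=[CH2:2])[N-:1]1.COC(OC)[CH:5]=[CH2:9]`

Two bonds have to be made, C2-C5 and N1-C9, in `O=C1CC[N+:4](=[CH2:2])[N-:1]1.COC(OC)[CH:5]=[CH2:9]>>COC(OC)[C@H:5]1[CH2:2][N:4]2CCC(=O)[N:1]2[CH2:9]1`. As drawn, from left to right, this step is a 1,3-dipolar cycloaddition of an azomethine imine to an alkene. The first molecule, `[CH2:2]=[N+:4]1CCC(=O)[N-:1]1`, is a five-membered ring of N1, N4, two methylene carbons and a carbonyl carbon. N1 carries the formal negative charge and is bonded to the carbonyl carbon. N4 carries the formal positive charge and holds C2, a methylene end outside the ring, by a double bond. The second molecule, `[CH2:9]=[CH:5]C(OC)OC`, is an alkene: C9 is its methylene end, and C5 bears one hydrogen and the dimethoxymethyl group. C2-C5 joins the methylene carbon of the first molecule to the substituted alkene carbon. N1-C9 joins the negatively charged nitrogen to the alkene's methylene end. C2-N4 drops to a single bond, and C5-C9 drops to a single bond. The product, `COC(OC)[C@H:5]1[CH2:2][N:4]2CCC(=O)[N:1]2[CH2:9]1`, has a new five-membered ring of C2, C5, C9, N1 and N4, which shares both nitrogens with the original ring. Both nitrogens are neutral in it, and C5 is a stereocentre bearing the dimethoxymethyl group. In this class two molecules meet at the saddle point; level, geometries and harmonic frequencies: B3LYP-D3(BJ)/def2-SVP, gas phase; both barriers count from the separated molecules. The energy that vibrations keep at absolute zero, the zero-point energy, differs between starting point and saddle point: that difference is added to the electronic barrier. This step's barrier is 2.9 kcal/mol in electronic energy and 4.7 kcal/mol with zero-point energy: a correction of +1.8 kcal/mol. The corrections of 339 counted steps of the class have a median of +1.6 kcal/mol; four fifths lie from +1.2 kcal/mol to +1.8 kcal/mol; the step told here lies at the upper end of that range. Add 1.6 kcal/mol to a further step's electronic barrier to estimate its barrier with zero-point energy; of the class's counted steps at least four in five lay within the margin, 0.4 kcal/mol. Applied here the rule yields 4.5 kcal/mol, the calculation 4.7 kcal/mol; that leaves 0.2 kcal/mol, which is inside the margin.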